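A: Read the groups off the drawing: `O=[c:1]1[o:5][n:6][c:9](-[c:4]2ccccc2Cl)[o:3]1>>O=[C:1]=[O:5].Clc1cccc[c:4]1[N:6]=[C:9]=[O:3]`. The left side holds a five-membered ring. In that ring C1 bears a carbonyl oxygen and is bonded to O3 and O5, O5 is bonded to N6, and C9 carries the benzene ring through C4, with a chlorine on the ring carbon next to C4.

B: And the right side?

A: C1 leaves with O5 and its carbonyl oxygen as carbon dioxide. N6 stays on C9, which keeps O3, and N6 takes up the aryl group. C4-N6 forms, while C4-C9, N6-O5 and C1-O3 break. The step drawn here, read from left to right, is a loss of carbon dioxide from a dioxazolone to an isocyanate (the Lossen type).

B: From the structures alone, what would one look for?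

A: The forecaster reasoned that N6-O5 was the weak point of the ring. It reasoned that breaking N6-O5 and C1-O3 would release carbon dioxide. It expected the climb to go into stretching N6-O5, with C4-C9 still intact. To the forecaster, N6-O5 would change before C4-C9.

B: And the aryl group?

A: The forecaster thought that the shift to N6 would answer a nitrogen left short of electrons. That shift should unfold behind the saddle point, and the path would then have two stages under one maximum. The forecaster judged that the transition state would sit midway, with N6-O5 stretched and the migration not begun. The forecaster argued that a ring with a weak nitrogen-oxygen bond would lose carbon dioxide on heating without harsh conditions, and it guessed the barrier from that.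

B: Then to the calculation.

A: Unless something else is named, an energy here is an electronic energy at B3LYP-D3(BJ)/def2-SVP in the gas phase, and a barrier is counted from the minimum at the reactant end of the path. The bond orders are of Wiberg's kind, in the IAO basis and the charges are IAO charges.

B: Where do N6-O5 and C1-O3 stand at a point on the climb?

A: 26% into the stretch of the path in which the bonds change, the electronic energy at B3LYP-D3(BJ)/def2-SVP in the gas phase stands at 35.9 kcal/mol above the minimum at the reactant end of the path; C4-N6 is 2.23 Å long (bond order 0.09), C4-C9 is 1.51 Å long (0.90), N6-O5 is 1.79 Å long (0.56), C1-O3 is 1.96 Å long (0.35).

B: Where does the transition state lie?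

A: The transition state comes at 34% of the stretch of the path in which the bonds change.

B: How high is it?

A: The calculation has a barrier in electronic energy above the minimum at the reactant end of the path at ωB97M-V/def2-TZVP//B3LYP-D3(BJ)/def2-SVP in the gas phase that comes to 41.7 kcal/mol. Beside it comes a barrier in electronic energy above the minimum at the reactant end of the path at B3LYP-D3(BJ)/def2-SVP in the gas phase that comes to 38.7 kcal/mol. The blind forecast of 34.0 kcal/mol for the barrier in electronic energy above the minimum at the reactant end of the path at B3LYP-D3(BJ)/def2-SVP in the gas phase was 4.7 kcal/mol too low.

B: And its position, judged by the bonds?

A: The blind forecast that the transition state would be central holds: the four forming and breaking bonds have made 44% of their change in bond order at the transition state, on average: by that measure (under 40% early, over 60% late) it is central; where it lies on the way, in per cent of the stretch, is another measure.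

B: Do the bonds change together or one after the other?

A: The blind forecast that N6-O5 would change before C4-C9 along the path holds: along the path C4-C9 lags behind N6-O5. N6-O5 is half changed at 28% of the stretch of the path in which the bonds change. C4-C9 is half changed at 60% of that stretch. Along the path N6-O5 changes before C4-N6.

B: Now the shape of the path.

A: The blind forecast that the path would run in two stages does not hold: the path runs in one stage.

B: And C4-N6 and C4-C9, further along the stretch?

A: 99% into the stretch of the path in which the bonds change, the electronic energy at B3LYP-D3(BJ)/def2-SVP in the gas phase stands at 22.1 kcal/mol below the minimum at the reactant end of the path; C4-N6 is 1.44 Å long (bond order 0.94), C4-C9 is 2.06 Å long (0.08), N6-O5 is 2.74 Å long (0.00), C1-O3 is 2.57 Å long (0.01). At 99% of that stretch the path is not yet at its end: the energy there lies 29.0 kcal/mol above the minimum at the product end of the path. The calculation finds a -51.1 kcal/mol reaction energy in electronic energy between the minima at the two ends of the path at B3LYP-D3(BJ)/def2-SVP in the gas phase.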